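`C[C:1](/[C:2](O)=[CH:8]\N)=[C:5](/C)N`

Which bonds must be made, and which must drop to single bonds, among C1, C2, C5 and C8 in `C[C:1](/[C:2](O)=[CH:8]\N)=[C:5](/C)N>>C[C:1]12[C:2](O)([CH:8]1N)[C:5]2(C)N`? Sorted by what happens to the bonds, this step stands with steps that start from one molecule, from a public data set, recomputed at one level, in which likewise two carbon-carbon bonds form and two carbon-carbon double bonds become single bonds. The sorting looks at the changing bonds and at which of them share an atom, at nothing beyond in the molecule; the members hold up to 9 non-hydrogen atoms.

What does the reactant consist of? The reactant `C/[C:5](N)=[C:1](C)\[C:2](O)=[CH:8]/N` is an open chain of four carbons in the order C5, C1, C2, C8, with a double bond at each end of the chain and a single bond between C1 and C2. C1 bears a methyl group and C2 a hydroxy group. C5 bears a methyl group and an amino group, C8 an amino group and a hydrogen.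

What changes among these four carbons? C2-C5 forms, and C1-C8 forms. C2-C8 drops to a single bond, and C1-C5 drops to a single bond. At the saddle point the reacting atoms form a ring of four atoms.

What is new in the product `C[C:5]1(N)[C:1]2(C)[CH:8](N)[C:2]12O`? It has two three-membered rings, one of C1, C2 and C8, the other of C1, C2 and C5, and the two rings have C1 and C2 in common. C1 and C2 now each bear three ring bonds, C5 and C8 two each.

In this class one molecule passes through the saddle point; level, geometries and harmonic frequencies: B3LYP-D3(BJ)/def2-SVP, gas phase; both barriers count from the minimum at the reactant end of the path. To the electronic barrier is added the change in zero-point energy, the energy that a molecule's vibrations keep even at absolute zero. This step's barrier goes from 67.9 kcal/mol in electronic energy to 67.0 kcal/mol with zero-point energy: by -0.9 kcal/mol. 45 steps of the class are counted: their median correction is -1.7 kcal/mol, and four of five run from -2.5 kcal/mol to -0.2 kcal/mol; this step's correction lies inside that range. With only the electronic barrier of a further step in hand: take off 1.7 kcal/mol, keep 1.5 kcal/mol as margin; at least four of five counted steps lay inside. Checked on this step itself: 66.2 kcal/mol from the rule, 67.0 kcal/mol from the calculation, a distance of 0.8 kcal/mol, inside the margin.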